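`N/[CH:5]=[C:3](\N)[N:9]=[C:2]=O`

The reactant is an open-chain alkene with an amino group on each of its two carbons, C5 and C3; C5 also carries one hydrogen, and C3 also carries N9, the nitrogen of an isocyanate group whose central carbon is C2: `N/[CH:5]=[C:3](\N)[N:9]=[C:2]=O>>N[CH:5]1[C:2](=O)[N:9]=[C:3]1N`. The bonds that change in this step: a carbon-carbon bond forms, a carbon-nitrogen single bond becomes a double bond, a carbon-carbon double bond becomes a single bond and a carbon-nitrogen double bond becomes a single bond; the members of its class, steps that start from one molecule, drawn from a public data set and recomputed here, share this pattern. In the steps of one class the same bonds change and the same ones share an atom; the members have at most 10 non-hydrogen atoms. The reacting atoms lie along one chain in `N/[CH:5]=[C:3](\N)[N:9]=[C:2]=O`, from C5 through C3 and N9 to C2, with the double bond C3-C5 at one end, the double bond N9-C2 at the other, and the single bond C3-N9 between them. The new bond C5-C2 forms between the outer atoms of that chain, joining the alkene carbon that bears the hydrogen to the isocyanate carbon that bears the oxygen. C3-C5 drops to a single bond. C3-N9 rises to a double bond. N9-C2 drops to a single bond. The product `N[C:3]1=[N:9][C:2](=O)[CH:5]1N` is a ring of four atoms, in which C5 now bears its amino group and hydrogen between two ring carbons, C2 is a carbonyl carbon, and C3 keeps its amino group on the ring's carbon-nitrogen double bond. Electronic energies in the gas phase, barriers from the minimum at the reactant end of the path; both levels on geometries from B3LYP-D3(BJ)/def2-SVP. This step's barrier is 26.3 kcal/mol at B3LYP-D3(BJ)/def2-SVP and 24.5 kcal/mol at ωB97M-V/def2-TZVP: it moves by -1.8 kcal/mol. Of its class 289 steps are computed alike: for them that move has a median of -0.8 kcal/mol, and eight of ten lie between -3.4 kcal/mol and +0.7 kcal/mol: this step lies inside that span. The class's median move, -0.8 kcal/mol, is smaller than the allowance, so it is the allowance that counts; for a next step computed alike expect the barrier at ωB97M-V/def2-TZVP within 2.6 kcal/mol of its barrier at B3LYP-D3(BJ)/def2-SVP plus the class's median: it held in eight of ten or more of these steps. Two distances for this step: 1.8 kcal/mol between its barriers at B3LYP-D3(BJ)/def2-SVP and at ωB97M-V/def2-TZVP as they stand, 1.0 kcal/mol once the median is added (25.5 kcal/mol): the latter is within the allowance. This step is one of the 289 steps counted.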